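`N[c:2]1[n:7]o[cH:3][cH:9]1`

Which bonds among N7, C3, C2 and C9 have to be made and broken in `N[c:2]1[n:7]o[cH:3][cH:9]1>>N[C:2]1=[CH:9][C@@H:3]2O[N:7]12`? In this step a carbon-nitrogen bond forms, an aromatic carbon-carbon bond becomes a double bond, an aromatic carbon-carbon bond becomes a single bond, an aromatic carbon-nitrogen bond becomes a single bond, an aromatic carbon-oxygen bond becomes a single bond and an aromatic nitrogen-oxygen bond becomes a single bond; the steps of its class, steps that start from one molecule, taken from two public data sets and computed anew, all share this pattern of bonds between the same elements. Of a structure only the changing bonds, and which of them have an atom in common, decide on membership; 10 non-hydrogen atoms is the largest member's size. The bond to be made is N7-C3, and no bond breaks outright in the drawing. The reactant is an isoxazole: an aromatic five-membered ring of C2, N7, the ring oxygen, C3 and C9. An amino group stands on C2, which is bonded to N7 and C9. C3 bears one hydrogen, as does C9, and N7 bears none. N7 and C3 are both bonded to the ring oxygen. N7-C3 forms between these two atoms. C3-C9 drops to a single bond, C2-C9 rises to a double bond, and C2-N7 drops to a single bond. The product has two new rings that share N7-C3: a three-membered ring of N7, C3 and the oxygen, and a four-membered ring of N7, C3, C9 and C2. In it C3 is a stereocentre bearing hydrogen, oxygen, N7 and C9, N7 bears three single bonds, and the amino group stands on the double bond at C2. In this class one molecule passes through the saddle point; level, geometries and harmonic frequencies: B3LYP-D3(BJ)/def2-SVP, gas phase; both barriers count from the minimum at the reactant end of the path. A barrier with zero-point energy is the electronic barrier plus the change in the energy that vibrations retain at absolute zero. The electronic barrier of this step, 93.7 kcal/mol, becomes 90.3 kcal/mol with zero-point energy: the correction amounts to -3.4 kcal/mol. The class is counted over 32 steps: their median correction is -3.2 kcal/mol, and four in five of them fall between -3.6 kcal/mol and -2.5 kcal/mol; the step told here lies inside that range. Taking 3.2 kcal/mol off the electronic barrier of each of these steps gave the one with zero-point energy to within 0.7 kcal/mol in at least four cases in five: the margin to keep. What the median correction gives here, 90.5 kcal/mol, misses the computed 90.3 kcal/mol by 0.2 kcal/mol: inside the margin.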